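`C/[N:7]=[N+:1](\C)[N-:2]C(=O)C(F)(F)F.C1CC1[C:3]#[CH:4]>>C[N:7]1[N:1](C)[N:2](C(=O)C(F)(F)F)[C:3](C2CC2)=[CH:4]1`

`COC(=O)[N-:2]/[N+:1](C)=[N:7]/C.C1CC1[C:3]#[CH:4]>>COC(=O)[N:2]1[N:1](C)[N:7](C)[CH:4]=[C:3]1C1CC1`

The two reactions drawn here belong to one class: read from left to right, each is a 1,3-dipolar cycloaddition of an azimine to an alkyne.

In both members the alkyne partner is the same molecule, a terminal alkyne: C3 carries a cyclopropyl ring and C4 carries hydrogen. In both, the azimine is an open chain of three nitrogen atoms, N7, N1 and N2. N7 and N1 each carry a methyl group, N1 bears the formal positive charge, N2 bears the formal negative charge, and N7-N1 is drawn as a double bond. Two bonds form in each reaction: N7-C4 forms at one end of the chain, and N2-C3 forms at the other. The drawing has no bond that breaks. N7-N1 drops to a single bond, and C4-C3, a triple bond in the alkyne, stands as a double bond in the product. The one group that is changed sits on N2, an atom that receives a new bond, and its carbonyl carbon is joined directly to N2. In the trifluoroacetyl member that carbonyl carbon carries a trifluoromethyl group; in the methoxycarbonyl member it carries a methoxy group. Each product is a neutral five-membered ring of N7, N1, N2, C3 and C4. The methyl groups remain on N7 and N1, the varied group on N2 and the cyclopropyl ring on C3, and C4 keeps its hydrogen.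

A barrier means, for both members, the height above the separated molecules; every barrier below is an electronic energy in the gas phase; both levels are asked on one set of geometries, optimised at B3LYP-D3(BJ)/def2-SVP; at 1.0 kcal/mol or less a gap counts as too close to call.

The barriers at M06-2X/def2-TZVP are 14.2 kcal/mol for the trifluoroacetyl member and 12.5 kcal/mol for the methoxycarbonyl member; the methoxycarbonyl member's is the lower by 1.7 kcal/mol.

The trifluoroacetyl member's barrier stands at 12.3 kcal/mol and the methoxycarbonyl member's at 11.9 kcal/mol at ωB97M-V/def2-TZVP: the two lie 0.4 kcal/mol apart, too close to call.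

Going from M06-2X/def2-TZVP to ωB97M-V/def2-TZVP, the barrier of the trifluoroacetyl member moves by -1.9 kcal/mol, that of the methoxycarbonyl member by -0.6 kcal/mol; with its sign, as the methoxycarbonyl member's barrier less the trifluoroacetyl member's, the gap reads -1.7 kcal/mol and then -0.4 kcal/mol: a move of 1.3 kcal/mol.

Over 570 counted pairs, made of 377 reactions of this class, barriers move by 1.0 kcal/mol in the median, gaps by 0.4 kcal/mol, each taken without its sign; in eight of ten pairs the gap moves by 0.8 kcal/mol at most; counted over the 402 pairs whose gap is called at M06-2X/def2-TZVP: the same order at ωB97M-V/def2-TZVP in 358, the other order in none, too close to call in 44; this pair is one of those counted.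

If a further pair of this class is in question, the gap at ωB97M-V/def2-TZVP is estimated as the gap at M06-2X/def2-TZVP, plus or minus 0.8 kcal/mol in eight cases of ten; a barrier by itself moves by 1.0 kcal/mol in the median, at least twice as far as a gap (0.4 kcal/mol); the 0.8 kcal/mol comes from the spread of the gaps' moves and holds nothing of the error of either level.

For this pair the gap's move is 1.3 kcal/mol: beyond the 0.8 kcal/mol of eight in ten; the pair's order, called at M06-2X/def2-TZVP, comes too close to call at ωB97M-V/def2-TZVP.

How often such an estimate holds was counted on some computed cases of the class; for further cases it may hold less often.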